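`CC[C:3]#[N+:9][CH2-:6].c1csc([C:4]#[CH:8])c1>>CC[C:3]1=[N:9][CH2:6][CH:8]=[C:4]1c1cccs1`

`CC[C:3]#[N+:9][CH2-:6].CC[C:4]#[CH:8]>>CC[C:3]1=[N:9][CH2:6][CH:8]=[C:4]1CC`

The two reactions drawn here belong to one class: read from left to right, each is a 1,3-dipolar cycloaddition of a nitrile ylide to an alkyne.

One group separates the two reactions: the substituent on C4 of the alkyne is a 2-thienyl ring in the 2-thienyl member and an ethyl group in the ethyl member. The nitrile ylide is the same molecule in both. Its chain runs from an ethyl group through C3 and N9 to C6, a methylene end; N9 carries the formal positive charge, C6 the formal negative charge, and C3 is drawn triply bonded to N9. The alkyne is terminal in each member: C8 carries a hydrogen and C4 the group that varies. In both reactions two bonds form, C3-C4 and C6-C8, and no bond breaks as drawn. C4-C8, a triple bond in the alkyne, stands as a double bond in the product. The varied group sits on C4, an atom that gains a bond to C3. Each product is a five-membered ring of C3, C4, C8, C6 and N9, with a double bond between C3 and N9 and a ring methylene at C6. In the product of the ethyl member, C3 and C4 each bear an ethyl group; in that of the 2-thienyl member, C3 bears the ethyl group and C4 the 2-thienyl ring.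

A gap is called only where it is larger than 1.0 kcal/mol; electronic energy and the level B3LYP-D3(BJ)/def2-SVP apply to every barrier here; the geometries come from the gas phase for both media; for either member a barrier is the height above the separated molecules. In the gas phase the barrier is 3.9 kcal/mol for the 2-thienyl member and 6.1 kcal/mol for the ethyl member: the two lie 2.2 kcal/mol apart, and the 2-thienyl member has the lower barrier. In a conductor-like polarizable continuum model of acetonitrile, the 2-thienyl member has a barrier of 5.7 kcal/mol and the ethyl member one of 7.9 kcal/mol: the two lie 2.2 kcal/mol apart, and the 2-thienyl member has the lower barrier. The barriers move by +1.8 kcal/mol for the 2-thienyl member and by +1.8 kcal/mol for the ethyl member between the gas phase and the conductor-like model of acetonitrile; the gap, the ethyl member's barrier less the 2-thienyl member's, stays at +2.2 kcal/mol: unchanged to the tenth. With 242 pairs of 245 reactions of this class counted, by size, the median move is 1.8 kcal/mol for a barrier and 0.4 kcal/mol for a gap, and eight gaps of ten move by 0.8 kcal/mol or less; the order that is called in the gas phase, in 167 pairs, stands in the conductor-like model of acetonitrile in 154, is turned round in none and is too close to call in 13; the class's count takes in this pair too. If a further pair of this class is in question, the gap in the conductor-like model of acetonitrile is usually found within 0.8 kcal/mol of the gap in the gas phase; against a gap's 0.4 kcal/mol, a barrier's own median move is 1.8 kcal/mol: twice as much or more; how true the continuum model is lies outside these numbers. For this pair the gap's move is 0.0 kcal/mol: within the 0.8 kcal/mol that covers eight cases of ten; the pair's order holds: the 2-thienyl member has the lower barrier in the gas phase and in the conductor-like model of acetonitrile.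

How often such an estimate holds was counted on some computed cases of the class; for further cases it may hold less often.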